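`CCOC[CH2:8][C:2](=O)[CH:9]=[N+:7]=[N-:6]`

The bond C8-C9 forms, the bond C8-C2 breaks and the bond C9-N7 breaks; C2-C9 rises to a double bond, and N7-N6 ends as a triple bond. The starting material is `CCOCCC(=O)C=[N+]=[N-]`, and with its reacting atoms labelled it reads `CCOC[CH2:8][C:2](=O)[CH:9]=[N+:7]=[N-:6]`. Reading along the chain from the left, an ethyl group sits on an ether oxygen, and that oxygen sits on a methylene carbon. This methylene carbon is bonded to C8, a second methylene carbon with two hydrogens. C8 is bonded to the carbonyl carbon C2, which bears a doubly bonded oxygen. On the other side of C2 stands C9, a carbon with a single hydrogen. C9 bears the diazo group: N7 is the inner nitrogen, with the formal positive charge, and N6 is the outer nitrogen, with the formal negative charge.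

The drawn products are `CCOCCC=C=O`, labelled `CCOC[CH2:8][CH:9]=[C:2]=O`, and `N#N`, labelled `[N:7]#[N:6]`. The first of these is a ketene. The whole ethoxyethyl chain, C8 included, now sits on C9, the carbon that bore the diazo group. The ethyl group, the ether oxygen and the methylene carbon next to C8 have the same neighbours as in the starting material, and C8 keeps its two hydrogens. C9 keeps its single hydrogen and is doubly bonded to C2. C2 keeps its oxygen, and its two neighbours in the product are C9 and that oxygen. N7 and N6 leave the molecule as a pair, as a separate molecule of nitrogen.

This reaction's class has a card, which rests on 56 reactions of our own computing; each is, as drawn, a Wolff rearrangement, and has a path that joins its two ends; all of them start from a diazoketone in which a primary carbon shifts (Wolff). At ωB97M-V/def2-TZVP//B3LYP-D3(BJ)/def2-SVP in the gas phase, all energies are electronic; a barrier counts from the minimum at the reactant end of the path. The card's median barrier is 34.0 kcal/mol, and eight of ten of its barriers lie between 33.0 kcal/mol and 36.1 kcal/mol. As an estimate for a member left out, the median of the others has a mean absolute error of 1.0 kcal/mol; for 88% of the members it lies within two kcal/mol. This reaction's own estimate, made without it, is 34.0 kcal/mol. Its calculated barrier is 33.0 kcal/mol. That lies at the lower edge of the span of the card's middle eight tenths. The estimate is 1.0 kcal/mol too high; this miss is about as large as the card's mean error, 1.0 kcal/mol. At the saddle point, for C8-C9 the card's middle eight tenths run from 2.20 Å to 2.24 Å, the card's estimate is 2.22 Å, the calculated length 2.23 Å; for C8-C2 the card's middle eight tenths run from 1.59 Å to 1.64 Å, the card's estimate is 1.60 Å, the calculated length 1.59 Å; for C9-N7 the card's middle eight tenths run from 2.11 Å to 2.23 Å, the card's estimate is 2.19 Å, the calculated length 2.20 Å. Judged by how far the bond changes have come, the transition state is early.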